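On seeing the two structures, the forecaster thought of a one-step insertion of a dipole into a saturated carbon-hydrogen bond. The drawn structures set the frame for that thought. In `C/[CH:6]=[NH+:9]/[CH-:7]N` the protonated nitrogen N9 stands between two carbon atoms: C6, which bears a methyl group, and C7, which carries the formal negative charge and an amino group. In `C[CH2:4]C` the middle carbon C4 bears the hydrogen H4. In the product `C[CH2:6][NH:9][CH:7](N)[CH:4](C)C` the former H4 sits on C6 and C4 is joined to C7, and no formal charge is left. To fix the names, partner A is `C/[CH:6]=[NH+:9]/[CH-:7]N`, which bears C6, C7 and N9, and partner B is `C[CH2:4]C`, which bears C4 and H4.

The forecaster reasoned that H4 would travel from C4 to C6 as a hydride-like unit while C7 would attack C4. It thought that an unactivated secondary carbon-hydrogen bond should be a poor giver of hydride. It argued that the cyclic arrangement of the reacting atoms should be costly to reach, and that the dipole would have to bend both of its ends toward one and the same carbon atom. From these points the forecaster concluded that the barrier should be high, although it expected the step as a whole to release energy. The forecaster judged that the amino group on C7 would make that end the stronger nucleophile (probably a mistake, since a π donor on C7 should make the far carbon C6 the more nucleophilic end), and that the methyl group on C6 would damp the pull of C6 on H4. The transfer of H4 was therefore expected to be the more demanding part of the event. For the geometry, the forecaster pictured H4 roughly midway between its two carbon atoms, with the bond to C4 stretched and the bond to C6 of about the same length. It reasoned that the release of energy should pull the saddle point toward the reactants, and that the cost of the cyclic arrangement should push it the other way. Weighing the two, the forecaster concluded that the transition state would be central.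

The calculation locates a saddle point in which the reacting atoms form a ring of five atoms, with a single imaginary frequency of 1422i cm-1. The hydrogen is the natural place to begin. The optimised structure has C4-H4 at 1.44 Å at the transition state, against C4-H4 at 1.10 Å at the reactant end of the path. On this breaking bond, the blind forecast of 1.38 Å for C4-H4 at the transition state is 0.06 Å shorter than the calculated value and counts as a hit. The other contact of H4 appears as C6-H4 at 1.38 Å, to be set beside C6-H4 at 1.11 Å at the product end of the path. The blind forecast of 1.42 Å for C6-H4 at the transition state is 0.04 Å longer than the calculated value and counts as a hit. The carbon-carbon contact of the ring is found as C7-C4 at 2.63 Å. The motion along the imaginary mode can be divided among the three bonds: of the stretching of the three forming and breaking bonds in the imaginary mode, C4-H4 makes up 53%, and of the stretching of the three forming and breaking bonds in the imaginary mode, C6-H4 makes up 47%.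

How high does this structure lie? For the energies a convention is needed: barriers are counted from the separated molecules; unless something else is named they are given in electronic energy, in the gas phase, at ωB97M-V/def2-TZVP//B3LYP-D3(BJ)/def2-SVP. The geometry's own level gives a barrier of 25.3 kcal/mol in electronic energy above the separated molecules at B3LYP-D3(BJ)/def2-SVP in the gas phase. A second functional yields a barrier of 29.1 kcal/mol in electronic energy above the separated molecules at M06-2X/def2-TZVP//B3LYP-D3(BJ)/def2-SVP in the gas phase. The reference value of this discussion is a barrier of 27.7 kcal/mol in electronic energy above the separated molecules at ωB97M-V/def2-TZVP//B3LYP-D3(BJ)/def2-SVP in the gas phase. Regarding the height, the blind forecast of 39.0 kcal/mol for the barrier in electronic energy above the separated molecules at ωB97M-V/def2-TZVP//B3LYP-D3(BJ)/def2-SVP in the gas phase lies 11.3 kcal/mol over the calculated value.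

There remains the question of where on the path the saddle point stands, and it is put in terms of bond orders: by bond order is meant the Wiberg bond order in the IAO basis, by charge the IAO charge, at B3LYP-D3(BJ)/def2-SVP. For the hydrogen's new bond, C6-H4 has covered 53% of the way to its product bond order at the transition state, and for its old one, C4-H4 has covered 53% of the way to its product bond order. For the carbon-carbon bond, C7-C4 has covered 26% of the way to its product bond order. The analysis further finds that on average the three forming and breaking bonds stand at 44% of their change in bond order. As to the position of the saddle point, the blind forecast that the transition state would be central holds: the transition state is central.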